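Take the bonds that have to be made and broken in `C=[N:5][C:6](C)(O)[C:9](C)(N)[OH:3]>>C=[N:5][C:9](C)(N)[C:6](C)(O)[OH:3]`. What changes in this step is this: a carbon-nitrogen bond forms, a carbon-oxygen bond forms, a carbon-nitrogen bond breaks and a carbon-oxygen bond breaks; the class of this step holds steps that start from one molecule, taken from two public data sets and computed anew, that share one pattern of such changes with it. Of a structure only the changing bonds, and which of them have an atom in common, decide on membership; 9 non-hydrogen atoms is the largest member's size.

Which bonds are they here? C9-N5 forms, C6-O3 forms, C9-O3 breaks and C6-N5 breaks. What do you find at these atoms in the reactant? You are looking at one open-chain molecule, `C=[N:5][C:6](C)(O)[C:9](C)(N)[OH:3]`, whose core is the bonded pair of carbons C6 and C9. C6 carries a methyl group, a hydroxyl group and N5. N5 is an imine nitrogen, joined by its double bond to a methylene end. C9 carries a methyl group, an amino group and the hydroxyl oxygen O3. What is new in the product, `C=[N:5][C:9](C)(N)[C:6](C)(O)[OH:3]`? O3 is now bonded to C6, which bears two hydroxyl groups and its methyl group. N5 is now bonded to C9, which bears the imine nitrogen, the amino group and its methyl group. And the saddle point between these two structures? There the reacting atoms C6, C9, N5 and O3 form a ring of four atoms.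

The two barriers are taken from the minimum at the reactant end of the path; one level serves throughout, B3LYP-D3(BJ)/def2-SVP in the gas phase, for geometries and harmonic frequencies too; in this class one molecule passes through the saddle point. At absolute zero the vibrations still hold energy, the zero-point energy; its change up to the saddle point corrects the electronic barrier. -4.9 kcal/mol: that is the correction of this step, whose barrier is 81.9 kcal/mol in electronic energy and 77.0 kcal/mol with zero-point energy. Over 104 counted steps of the class: a median correction of -4.0 kcal/mol, -4.6 kcal/mol to -2.8 kcal/mol for four in five; this step's correction lies under that range. With only the electronic barrier of a further step in hand: take off 4.0 kcal/mol, keep 1.2 kcal/mol as margin; at least four of five counted steps lay inside. For this step the median correction gives 77.9 kcal/mol, the computed barrier 77.0 kcal/mol: a gap of 0.9 kcal/mol, inside the margin; the margin is the longer of that range's two sides from the median, so a step beyond the end nearer the median can still lie inside it.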